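`CC(=O)/[CH:8]=[CH:5]/[CH:1]=[CH2:2].Fc1cc(F)cc([CH:4]=[O:6])c1`

This case turns on one position, C8, and on the group that it bears. Four groups are tried there: acetyl, fluoro, methyl and methylthio. C8 is the substituted end of a diene whose carbons run C8, C5, C1, C2, with C2 as an unsubstituted methylene end. The four dienes are `C=C/C=C/C(C)=O` with the acetyl group, `C=C/C=C/F` with the fluoro group, `C=C/C=C/C` with the methyl group and `C=C/C=C/SC` with the methylthio group. Each meets the same aldehyde, `[O:6]=[CH:4]c1cc(F)cc(F)c1`, whose benzene ring carries two fluorine atoms and whose carbonyl group supplies C4 and O6.

For the acetyl member, the reaction as drawn, with its reacting atoms labelled, is `CC(=O)/[CH:8]=[CH:5]/[CH:1]=[CH2:2].Fc1cc(F)cc([CH:4]=[O:6])c1>>CC(=O)[C@H:8]1[CH:5]=[CH:1][CH2:2][O:6][C@H:4]1c1cc(F)cc(F)c1`. The other three members are drawn with the same labels on the same atoms. Two bonds form, C8-C4 and C2-O6. The atoms C8, C5, C1, C2, O6 and C4 then make up one ring of six atoms in the drawn product. Within that ring, C5-C1 rises to a double bond, while C8-C5, C1-C2 and C4-O6 each drop to a single bond. O6 stands between C4 and C2. C4 keeps its benzene ring and C8 keeps its varied group, so these two neighbouring ring carbons hold the two substituents of the product, and both are drawn as stereocentres. At the transition state of each member, the reacting atoms form a ring of six atoms.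

What differs sits directly on a reacting atom. The varied group is bonded to C8, one partner of the new bond C8-C4, and it stands three bonds from C2, the carbon that takes up O6. Grouped by the atom that links each group to C8, the acetyl and methyl members attach through carbon, the fluoro member through fluorine and the methylthio member through sulfur. Of the two groups linked through carbon, the acetyl group alone brings a carbonyl group of its own, with its carbon bonded to C8. In every member, the varied group takes part in no drawn bond change.

Two questions are open. How high is the barrier in each member? And which other quantity changes from member to member along with it, the energy of the whole reaction or something in the geometry and bonding of the transition state?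

What follows is electronic energy at ωB97M-V/def2-TZVP on geometries from B3LYP-D3(BJ)/def2-SVP in the gas phase, with each barrier counted from the separated molecules, wherever nothing else is named. Each member's transition state is the endo one; the exo paths are not compared here. Taking the acetyl and fluoro dienes as one pair, the barrier in electronic energy above the separated molecules at ωB97M-V/def2-TZVP//B3LYP-D3(BJ)/def2-SVP in the gas phase for the acetyl member, 22.9 kcal/mol, is lower than that for the fluoro member, 24.5 kcal/mol. The methyl and methylthio dienes form a second pair, and the barrier in electronic energy above the separated molecules at ωB97M-V/def2-TZVP//B3LYP-D3(BJ)/def2-SVP in the gas phase for the methyl member, 24.1 kcal/mol, and that for the methylthio member, 23.3 kcal/mol, are about the same. Over all four members the calculation spans a range of 1.6 kcal/mol between the lowest and the highest value of the barrier in electronic energy above the separated molecules at ωB97M-V/def2-TZVP//B3LYP-D3(BJ)/def2-SVP in the gas phase in the series.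

The first quantity to set beside these barriers is the energy of the whole reaction. In rising order of the reaction energy in electronic energy between the separate, relaxed molecules of the two sides at ωB97M-V/def2-TZVP//B3LYP-D3(BJ)/def2-SVP in the gas phase: the fluoro member, -24.9 kcal/mol, and the methyl member, -24.5 kcal/mol, about the same; the acetyl member, -22.3 kcal/mol, and the methylthio member, -21.9 kcal/mol, about the same. Does the reaction energy go along with the barrier here?

Among the four members, in every pair that differs in both, the lower barrier in electronic energy above the separated molecules at ωB97M-V/def2-TZVP//B3LYP-D3(BJ)/def2-SVP in the gas phase goes with the higher reaction energy between the separate, relaxed molecules of the two sides.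

Distances at the transition state come next, with C2-O6 as the bond to read. In the four optimised structures, in rising order of the length of C2-O6 at the transition state: the methylthio member, 1.79 Å; the acetyl member, 1.84 Å; the methyl member, 1.92 Å, and the fluoro member, 1.94 Å, about the same. Does the C2-O6 distance go along with the barrier?

Among the four members, in every pair that differs in both, the lower barrier in electronic energy above the separated molecules at ωB97M-V/def2-TZVP//B3LYP-D3(BJ)/def2-SVP in the gas phase goes with the shorter C2-O6 distance at the transition state.

A further measure of the forming bonds is the bond order. The bond orders are of Wiberg's kind, in the IAO basis, at B3LYP-D3(BJ)/def2-SVP. For the bond between C8 and C4, the carbon that bears the varied group and the carbonyl carbon, in rising order of the share of its change in bond order that C8-C4 has made at the transition state: the methylthio member, 33%, and the acetyl member, 37%, about the same; the fluoro member, 43%, and the methyl member, 44%, about the same. Does the share that C8-C4 has reached go along with the barrier?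

Among the four members, in every pair that differs in both, the lower barrier in electronic energy above the separated molecules at ωB97M-V/def2-TZVP//B3LYP-D3(BJ)/def2-SVP in the gas phase goes with the smaller share of its change in bond order that C8-C4 has made at the transition state.

The other forming bond, C2-O6, has a share of its own. For that bond, in rising order of the share of its change in bond order that C2-O6 has made at the transition state: the fluoro member, 44%, and the methyl member, 45%, about the same; the acetyl member, 51%, and the methylthio member, 55%, about the same. How evenly do the two forming bonds change within each member? In rising order of the synchronicity at the transition state: the methylthio member, 0.75; the acetyl member, 0.85; the fluoro member, 0.99, and the methyl member, 0.99, about the same. Member by member, at the transition state of the methylthio member, C8-C4 is less advanced than C2-O6, and at the transition state of the methyl member, C2-O6 and C8-C4 are about equally far along. C2-O6 and C8-C4 are about equally far along at the transition state of the fluoro member.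

One more figure for each member concerns both new bonds at once. The two forming bonds have made 44% of their change in bond order on average at the transition state of the methylthio member, and the two forming bonds have made 44% of their change in bond order on average at the transition state of the acetyl member. The two forming bonds have made 45% of their change in bond order on average at the transition state of the methyl member, and the two forming bonds have made 43% of their change in bond order on average at the transition state of the fluoro member. Where does the saddle point stand on the path as a whole? The transition state is central in all four members.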